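For the step `CC[C:3](C)(/[N:2]=[CH:9]/O)[NH2:7]>>CC/[C:3](C)=[N:2]/[CH:9](O)[NH2:7]`, what barrier does each of two kinds of calculation give, and what does the class of this step allow for a next one?

In `CC[C:3](C)([NH2:7])/[N:2]=[CH:9]/O`, C3 carries an ethyl group, a methyl group, the amino nitrogen N7 and the nitrogen N2, while C9, double-bonded to N2, carries a hydroxyl group and one hydrogen. The steps of one class all share one pattern of changing bonds between the same elements; in this step a carbon-nitrogen bond forms, a carbon-nitrogen bond breaks, a carbon-nitrogen single bond becomes a double bond and a carbon-nitrogen double bond becomes a single bond; the members are steps that start from one molecule, taken from a public data set and computed anew. The class takes in which changing bonds share an atom and leaves out all else in a structure; in size the members go up to 10 non-hydrogen atoms.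

The reactant is one open-chain molecule of eight non-hydrogen atoms. C3 bears no hydrogen, and N2, which also bears none, links C3 to C9. N7 is bonded to C3 alone and bears two hydrogens. The amino group is the group that changes carbon: C3-N7 breaks and C9-N7 forms. C9-N2 drops to a single bond, and C3-N2 rises to a double bond. At the saddle point the reacting atoms C3, N2, C9 and N7 form a ring of four atoms. In the product `CC/[C:3](C)=[N:2]/[CH:9]([NH2:7])O`, C3 now bears the double bond to N2, and C9 now bears the amino group beside its hydroxyl group and hydrogen.

The geometries come from B3LYP-D3(BJ)/def2-SVP; the barriers, electronic energies in the gas phase, count from the minimum at the reactant end of the path. -1.4 kcal/mol: by so much this step's barrier moves from B3LYP-D3(BJ)/def2-SVP, 57.9 kcal/mol, to ωB97M-V/def2-TZVP, 56.5 kcal/mol. Eight of ten of the 116 steps of its class computed alike show a move between -3.4 kcal/mol and +0.4 kcal/mol, with a median of -1.3 kcal/mol: this step lies inside that span. Here the allowance outweighs the class's median move, -1.3 kcal/mol; what carries over to a next step computed alike is the barrier at B3LYP-D3(BJ)/def2-SVP plus the class's median, with an allowance of 2.1 kcal/mol, as an estimate of the barrier at ωB97M-V/def2-TZVP: the sum lay that near in eight of ten or more of the steps counted. If nothing is added, this step's barrier at B3LYP-D3(BJ)/def2-SVP is 1.4 kcal/mol off the one at ωB97M-V/def2-TZVP; the sum with the median, 56.6 kcal/mol, is 0.1 kcal/mol off, within the allowance. This step is one of the 116 steps counted.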